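Start at the reactant end of the path, before any bond has started to change. The reaction runs `COC(=O)[C:2]1=[CH:8][C@@H:4]2[C@H](C)[C@@H](Br)[C@H:6]1[O:3][C:7]2=O>>COC(=O)[C:2]1=[CH:6][C@H](Br)[C@@H](C)[CH:4]=[CH:8]1.O=[C:7]=[O:3]`. The step drawn here, read from left to right, is a retro-Diels-Alder loss of carbon dioxide from the bicyclic adduct of a 2-pyrone and an alkene.

What do you have in front of you at this end? You have one molecule, `COC(=O)[C:2]1=[CH:8][C@@H:4]2[C@H](C)[C@@H](Br)[C@H:6]1[O:3][C:7]2=O`. It holds a six-membered carbon ring with one double bond. Walk round that ring with me: C2, C8, C4, a carbon bearing a methyl group, a carbon bearing a bromine atom, C6, and back to C2. Across the ring runs a bridge of two atoms: C4 is bonded to C7, C7 to O3, and O3 to C6. C7 is a carbonyl carbon, with a further oxygen atom doubly bonded to it.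

What sits on the reacting atoms? C2 carries the methyl ester group and is doubly bonded to C8, which carries one hydrogen atom. C4 and C6 each carry one hydrogen atom as well. The neighbour of C4 in the ring, on the saturated side, is the carbon with the methyl group. The neighbour of C6 on that side is the carbon with the bromine atom, and its other ring neighbour is C2 with the ester.

Which bonds have to change? Two bonds break: C4-C7 and C6-O3. These are the two bonds that tie the bridge to the ring. The bridge atoms C7 and O3 leave as carbon dioxide, `O=[C:7]=[O:3]`, and O3-C7 rises to a double bond. In the ring, C4-C8 rises to a double bond, C2-C6 rises to a double bond, and C8-C2 drops to a single bond.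

The other product is `COC(=O)[C:2]1=[CH:6][C@H](Br)[C@@H](C)[CH:4]=[CH:8]1`. It keeps a six-membered carbon ring, now with two double bonds. Walk round this one too: C2-C6 and C4-C8 are the double bonds, C8-C2 is the single bond between them, and the two saturated carbons, with the bromine atom and the methyl group still in place, complete the ring. C2 keeps its ester group.

How far have the two breaking bonds come when the path reaches its saddle point?

A bond's progress is the share made of its change in Wiberg bond order from end to end of the path; the energies, electronic, in the gas phase, at B3LYP-D3(BJ)/def2-SVP, count from the minimum at the reactant end of the path. 33.7 kcal/mol is the barrier, -12.3 kcal/mol the reaction energy. At the saddle point C4-C7 measures 1.85 Å (bond order 0.52) and C6-O3 measures 2.10 Å (bond order 0.30). 55%: so far, on the mean, the two breaking bonds have come at the saddle point; over 246 steps of the class, computed alike, the median is 54%, and the middle eight tenths run from 53% to 55%: this step lies at the upper edge of that span, within a point of its end. Up to a reaction energy of -9.5 kcal/mol, their median, these steps make up the more downhill half, with saddle points at a median of 54%; the other half at 54%: within a point of each other: in this class the two halves do not part; this step is of the more downhill half. Three classes, computed alike and ordered by their median reaction energies, each with that median and, behind it, the median of how far the bonds have come at its saddle points: a 1,3-dipolar cycloaddition of an azide to an alkyne, 204 steps: -66.6 kcal/mol, 22%; this step's class, 246 steps: -9.5 kcal/mol, 54%; a loss of carbon monoxide from a furan-2,3-dione to an alpha-oxoketene, 328 steps: +19.0 kcal/mol, 68%. In 0 of every 100 steps of this step's class the bond that stands in C4-C7's place is further along at the saddle point than the one in C6-O3's, in 100 the other way round; in 0 the two are level or no call can be made; in this step C6-O3 is the further along. Within one point of the median of this step's class: there lie eight of ten or more of its steps, and so much a next step of the class has to allow for.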